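In `C[B:4](C)[C@H:6]1[CH:5]=[CH:1][CH:8]=[C:7]1C1CC1>>C[B:4](C)[C@@:7]1(C2CC2)[CH:6]=[CH:5][CH:1]=[CH:8]1`, one bond has to be made, B4-C7, and one has to be broken, B4-C6. As drawn, from left to right, this step is a [1,5]-sigmatropic shift of a boryl group around a cyclopentadiene ring.

The ring has five carbons: C6, C5, C1, C8 and C7. In the reactant, the boron with its two methyl groups stands on C6, which also carries a hydrogen, and the ring neighbour C7 carries the cyclopropyl group. The double bonds of the ring are drawn at C1-C5 and C7-C8. In the product, C7 holds both the boron and the cyclopropyl group. C7-C8 drops to a single bond, and so does C1-C5. C6-C5 rises to a double bond, and so does C8-C1.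

The saddle point that connects these two structures and the minima on both sides were optimised at B3LYP-D3(BJ)/def2-SVP in gas phase. Every other level named in this discussion is a single point on those structures. The comparison concerns this one saddle point and these four levels. How high is the barrier for carrying the boron from C6 to C7? What does each of the other levels do to that number? Energies are given in electronic energy at B3LYP-D3(BJ)/def2-SVP in the gas phase, unless something else is named, and a barrier is counted from the reactant at its lowest located minimum.

Three other levels are taken in turn, and for each the shift comes ahead of the barrier itself. For the first of the three, set against B3LYP-D3(BJ)/def2-SVP, B3LYP/6-31G(d)//B3LYP-D3(BJ)/def2-SVP moves the barrier, counted from the reactant at its lowest located minimum, by 0.2 kcal/mol, which counts as about the same, both in electronic energy in the gas phase. For the second, set against B3LYP-D3(BJ)/def2-SVP, B3LYP-D3(BJ)/6-31G(d)//B3LYP-D3(BJ)/def2-SVP moves the barrier, counted from the reactant at its lowest located minimum, by 0.1 kcal/mol, which counts as about the same, both in electronic energy in the gas phase. For the third, set against B3LYP-D3(BJ)/def2-SVP, B3LYP-D3(BJ)/def2-TZVP//B3LYP-D3(BJ)/def2-SVP moves the barrier, counted from the reactant at its lowest located minimum, by 0.7 kcal/mol, which counts as about the same, both in electronic energy in the gas phase. As for the barriers themselves, keeping the structures of the saddle point and of the minima on both sides as B3LYP-D3(BJ)/def2-SVP gave them, the barrier in electronic energy above the reactant at its lowest located minimum in the gas phase is 9.7 kcal/mol at B3LYP-D3(BJ)/def2-SVP, 9.9 kcal/mol at B3LYP/6-31G(d), 9.8 kcal/mol at B3LYP-D3(BJ)/6-31G(d) and 10.4 kcal/mol at B3LYP-D3(BJ)/def2-TZVP.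

The remaining question concerns the two ends of the step, the reactant with boron on C6 and the product with boron on C7. For these two sides, the calculation arrives at a reaction energy of 6.3 kcal/mol in electronic energy between the separate, relaxed molecules of the two sides at B3LYP-D3(BJ)/def2-SVP in the gas phase. Next stands a reaction energy of 7.3 kcal/mol in electronic energy between the separate, relaxed molecules of the two sides at B3LYP/6-31G(d)//B3LYP-D3(BJ)/def2-SVP in the gas phase. Then comes a reaction energy of 6.4 kcal/mol in electronic energy between the separate, relaxed molecules of the two sides at B3LYP-D3(BJ)/6-31G(d)//B3LYP-D3(BJ)/def2-SVP in the gas phase, and with it a reaction energy of 6.3 kcal/mol in electronic energy between the separate, relaxed molecules of the two sides at B3LYP-D3(BJ)/def2-TZVP//B3LYP-D3(BJ)/def2-SVP in the gas phase.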